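In `O=[S:4]1(=O)[CH2:5][CH:8]=[C:7](c2ncco2)[CH2:1]1`, a five-membered ring, S4 carries two oxo groups and is bonded to the two methylene carbons C1 and C5. C5 is bonded to C8, which carries one hydrogen. C1 is bonded to C7, which carries an oxazole ring through the ring carbon between nitrogen and oxygen. The double bond of the ring joins C7 and C8, so the oxazole ring stands on one end of it and hydrogen on the other.

In this step, C5-S4 and C1-S4 both break, and sulfur dioxide leaves. C5-C8 rises to a double bond, C7-C1 rises to a double bond, and C8-C7 drops to a single bond. The organic product is the diene `C=CC(=C)c1ncco1`. The saddle point and the minima on both sides were optimised at B3LYP-D3(BJ)/def2-SVP, and every other level here is a single point on those geometries.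

How high is this saddle point, and how far does the number differ from level to level? What does each level give for the two sides of the reaction?

What follows is electronic energy at B3LYP-D3(BJ)/def2-SVP in the gas phase wherever nothing else is named, with each barrier counted from the reactant at its lowest located minimum. The step has a 19.5 kcal/mol barrier in electronic energy above the reactant at its lowest located minimum at B3LYP-D3(BJ)/def2-SVP in the gas phase. The first single point, on the same basis set, gives a 19.6 kcal/mol barrier in electronic energy above the reactant at its lowest located minimum at B3LYP/def2-SVP//B3LYP-D3(BJ)/def2-SVP in the gas phase. Two further single points use other basis sets. One gives a 22.5 kcal/mol barrier in electronic energy above the reactant at its lowest located minimum at B3LYP-D3(BJ)/6-31G(d)//B3LYP-D3(BJ)/def2-SVP in the gas phase. The other gives a 25.0 kcal/mol barrier in electronic energy above the reactant at its lowest located minimum at B3LYP-D3(BJ)/def2-TZVP//B3LYP-D3(BJ)/def2-SVP in the gas phase. The last single point, on the original basis set, gives a 27.2 kcal/mol barrier in electronic energy above the reactant at its lowest located minimum at PBE0-D3(BJ)/def2-SVP//B3LYP-D3(BJ)/def2-SVP in the gas phase.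

Now the two sides of the reaction. The optimisation level yields a 9.3 kcal/mol reaction energy in electronic energy between the separate, relaxed molecules of the two sides at B3LYP-D3(BJ)/def2-SVP in the gas phase. Leaving out the dispersion term yields a 3.1 kcal/mol reaction energy in electronic energy between the separate, relaxed molecules of the two sides at B3LYP/def2-SVP//B3LYP-D3(BJ)/def2-SVP in the gas phase. The two other basis sets yield, in turn, a 13.8 kcal/mol reaction energy in electronic energy between the separate, relaxed molecules of the two sides at B3LYP-D3(BJ)/6-31G(d)//B3LYP-D3(BJ)/def2-SVP in the gas phase. Next comes a 15.4 kcal/mol reaction energy in electronic energy between the separate, relaxed molecules of the two sides at B3LYP-D3(BJ)/def2-TZVP//B3LYP-D3(BJ)/def2-SVP in the gas phase. The last single point yields a 21.1 kcal/mol reaction energy in electronic energy between the separate, relaxed molecules of the two sides at PBE0-D3(BJ)/def2-SVP//B3LYP-D3(BJ)/def2-SVP in the gas phase.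

How far does each barrier stand from the one at the optimisation level? At B3LYP-D3(BJ)/def2-SVP, in electronic energy, the D3(BJ) dispersion term moves the barrier, counted from the reactant at its lowest located minimum, by 0.1 kcal/mol, which counts as about the same. For the next single point, in electronic energy in the gas phase, the change from B3LYP-D3(BJ)/def2-SVP to B3LYP-D3(BJ)/6-31G(d)//B3LYP-D3(BJ)/def2-SVP raises the barrier, counted from the reactant at its lowest located minimum, by 3.0 kcal/mol. For the one after it, in electronic energy in the gas phase, the change from B3LYP-D3(BJ)/def2-SVP to B3LYP-D3(BJ)/def2-TZVP//B3LYP-D3(BJ)/def2-SVP raises the barrier, counted from the reactant at its lowest located minimum, by 5.5 kcal/mol. For the last, in electronic energy in the gas phase, the change from B3LYP-D3(BJ)/def2-SVP to PBE0-D3(BJ)/def2-SVP//B3LYP-D3(BJ)/def2-SVP raises the barrier, counted from the reactant at its lowest located minimum, by 7.7 kcal/mol. Outside that comparison, ωB97M-V/def2-TZVP, which benchmarks usually find more accurate, gives this step a barrier of 34.3 kcal/mol and a reaction energy of +19.5 kcal/mol on the same geometries.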